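The forecaster in this case could see the structures of the reactants and the product, the bonds that change, and the level and medium of the calculation; it could see none of the calculation's numbers. The reaction as drawn is `C[C@@]12[C@H](CC[C@](C)(OC(=O)C)[C@H]1C[CH:9]=[O:2])C(CCC2)(C)C.C1[C@H]([N:7](CC1)[C:3]1CCOC[CH:6]=1)[C:11](=O)[OH:1]>>O(C(=O)C)[C@@]1(C)CC[C@@H]2C(C)(CCC[C@@]2(C)[C@@H]1C[C@@H:9]([C@@H:6]1/[C:3](CCOC1)=[N+:7]1\[C@H]([C:11]([O-:1])=O)CCC1)[OH:2])C`. As drawn, the step is an addition of a proline enamine to an aldehyde.

Read from the drawing, the aldehyde carbon C9 of the substrate carries O2. The pyranone proline enamine has a double bond between C3 and C6, with N7 of the proline ring on C3 and H1 on the acid oxygen O1. Two bonds form, C9-C6 and O2-H1, and one breaks, H1-O1. In the product C3-C6 becomes a single bond, N7-C3 becomes double, and C9-O2 becomes single. N7 bears a positive charge there and O1 a negative one.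

The forecaster reasoned that C6 would attack C9 while the acid delivered H1 from O1 to O2. It argued that a separate alkoxide and iminium pair would be very costly in the gas phase. The forecaster judged the enamine a fairly good donor. The forecaster judged the unconjugated aldehyde reasonably electrophilic, and it thought the acid would activate it further. The forecaster expected the fused ring system one methylene from C9 to swing clear of the enamine. The forecaster reasoned that attraction between acid and aldehyde before the step would offset much of an intrinsic barrier. The forecaster concluded that this offset would leave a positive barrier from the isolated molecules. The forecaster argued that charge separation would be poorly tolerated in the gas phase, so it expected a rather late transition state. The forecaster reasoned that the transfer of H1 should be well advanced at the transition state. It inferred a correspondingly tight C9-C6 distance, and it expected H1-O1 to be clearly stretched with the proton lying between the two oxygens.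

The origin of energies and structures is a neural network potential named OrbMol v2. Barriers count from the isolated molecules, in gas-phase electronic energy. The calculation finds a reaction energy of -11.7 kcal/mol between the isolated, relaxed molecules of the two sides. For the saddle point of this step it gives a 4.3 kcal/mol barrier. The blind forecast of 4.0 kcal/mol for the barrier was 0.3 kcal/mol too low. A single initial conformer underlies the barrier.

Next comes the state of the bonds at the saddle point; the Wiberg bond orders are those of GFN2-xTB. Around C3 the saddle point shows a C3-C6 bond order of 1.37 at the saddle point and an N7-C3 bond order of 1.37. At the aldehyde carbon it has a C9-O2 bond order of 1.38; at the carboxyl group it has an O1-C11 bond order of 1.33.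

For the new carbon-carbon bond, the saddle point has a C9-C6 bond order of 0.36 and a C9-C6 distance of 2.18 Å in the transition state. The guess of 1.95 Å for C9-C6 lay 0.23 Å too short. The calculation's final structure has a C9-C6 distance of 1.59 Å at the product end of the path.

The proton is the remaining question. On O2, the saddle point shows an O2-H1 bond order of 0.53 in the transition structure and an O2-H1 distance of 1.12 Å in the transition state. The final structure has O2-H1 measuring 0.98 Å in the path's last minimum. On O1, the saddle point shows an H1-O1 bond order of 0.30 at the saddle. The computed structures have H1-O1 of length 0.98 Å at the path's start and an H1-O1 distance of 1.29 Å in the transition structure. The forecast of 1.20 Å for H1-O1 turned out 0.09 Å too short. The potential stands in for ωB97M-V in def2-TZVPD. The energy of the saddle point was lowered by three tenths of a kcal/mol, to match DFT on similar steps. Electronic energies include no zero-point energy, and a hydrogen moves in this step.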